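Which bonds have to be made and broken in `Fc1c(F)c(F)c([C:9]2=[CH:1][CH2:3]C[CH2:8]2)c(F)c1F>>Fc1c(F)c(F)c([C:9]2=[CH:8]C[CH:3]=[CH:1]2)c(F)c1F.[H][H]`?

The step drawn here, read from left to right, is a loss of dihydrogen from a five-membered ring (a 1,4-elimination across the ring).

One new bond stands on the product side: H3-H8, the whole of the second product, `[H][H]`. Two bonds are gone: H3-C3 and C8-H8.

What is the molecule on the left? `Fc1c(F)c(F)c([C:9]2=[CH:1][CH2:3]C[CH2:8]2)c(F)c1F` is a cyclopentene with a pentafluorophenyl group on C9. The ring double bond runs between C9 and C1. The aryl ring carries five fluorine atoms, and C9 is the one reacting atom that bears a group other than hydrogen.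

Where do the two hydrogens stand on that side? H3 is one of the two hydrogens of the methylene carbon C3, and H8 is one of the two hydrogens of the methylene carbon C8. C3 and C8 have no bond between them: one unlabelled ring carbon stands in that gap.

What happens to the carbon-carbon bonds of the ring? C1-C9 drops to a single bond. C3-C1 rises to a double bond, and C9-C8 rises to a double bond.

What is the molecule on the right? `Fc1c(F)c(F)c([C:9]2=[CH:8]C[CH:3]=[CH:1]2)c(F)c1F` is a cyclopentadiene with the pentafluorophenyl group on C9, a five-membered ring with two double bonds, which are linked through C1-C9. On this side C1, C3 and C8 each carry one hydrogen.

For both reaction energies the reactant side's energy is taken off the product side's: a difference between the separate, relaxed molecules of the two sides; the geometries, the harmonic frequencies and the energies all come from one level, B3LYP-D3(BJ)/def2-SVP in the gas phase; the class is one in which one molecule becomes two; free energies are for ideal gases at 298.15 K, each species at 1 atm. For this step the calculation gives a reaction energy of 33.0 kcal/mol in electronic energy and of 17.3 kcal/mol in free energy: its correction is -15.7 kcal/mol. -8.6 kcal/mol is the entropy term by itself: splitting one molecule into two trades vibration for translation and rotation; the rest of the correction, -7.1 kcal/mol, is zero-point energy and thermal enthalpy. Leaving the class aside and counting all 8,144 computed steps in which one molecule becomes two, none larger than 24 non-hydrogen atoms, the median of the corrections is -15.1 kcal/mol and four in five fall between -17.1 kcal/mol and -13.3 kcal/mol; without a class to go by, the estimate is the electronic reaction energy less 15.1 kcal/mol, give or take 2.0 kcal/mol. The margin is too narrow for some kinds of splitting, though, which take off about 18 kcal/mol. -14.7 kcal/mol is the median correction of 210 counted steps of this one class; four in five of them lie from -15.8 kcal/mol to -14.0 kcal/mol; the step told here stands inside that range. For a further step of the class: take 14.7 kcal/mol off its electronic reaction energy to obtain the one in free energy; margin 1.1 kcal/mol, that range's farthest reach from its median; such a margin covers the correction alone and says nothing of how accurate either reaction energy is. Here the rule by the count of molecules yields 17.9 kcal/mol and the calculation 17.3 kcal/mol: a gap of 0.6 kcal/mol, inside that rule's margin of 2.0 kcal/mol. The class's rule, worked likewise: 33.0 kcal/mol less 14.7 kcal/mol gives 18.3 kcal/mol, 1.0 kcal/mol from the computed 17.3 kcal/mol, inside the class's margin of 1.1 kcal/mol; of the two the rule by the count of molecules lands nearer.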